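`c1ccc([C:7]#[N+:6][CH2-:2])cc1.C/[CH:8]=[CH:4]\CC#N>>C[C@H:8]1[C:7](c2ccccc2)=[N:6][CH2:2][C@H:4]1CC#N`

`c1ccc([C:7]#[N+:6][CH2-:2])cc1.C/[CH:8]=[CH:4]\OC(F)(F)F>>C[C@H:8]1[C:7](c2ccccc2)=[N:6][CH2:2][C@H:4]1OC(F)(F)F`

As drawn, from left to right, either reaction is a 1,3-dipolar cycloaddition of a nitrile ylide to an alkene.

The same nitrile ylide goes into both the cyanomethyl member and the trifluoromethoxy member. It is a three-atom unit with a phenyl ring on C7. C7 is triple-bonded to N6, which carries the positive charge, and N6 is joined to C2, a methylene carbon with the negative charge. Its partner in each member is a cis alkene with C8 and C4 as the double-bond carbons, and C8 carries a methyl group in both.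

Two bonds form, and they are the same in both members: C7-C8 and C2-C4. C8-C4 drops to a single bond. No bond breaks outright, and every atom of the two starting molecules ends up in the product. The triple bond of the ylide is drawn as a double bond in the product, and the formal charges are gone.

The one group that changes sits on C4, an atom that gains a bond, so it stands directly on a reacting atom. In the cyanomethyl member, C4 carries a methylene carbon, and that carbon carries the cyano group. In the trifluoromethoxy member, C4 carries an oxygen, and that oxygen carries a trifluoromethyl group.

Each product is a cyclic imine, a five-membered ring of four carbons and one nitrogen. The ring carbon with the phenyl group holds the double bond to nitrogen. Next to it comes the carbon with the methyl group, then the carbon with the changed group, then a methylene carbon that leads back to nitrogen.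

One set of geometries, from B3LYP-D3(BJ)/def2-SVP, serves both levels; at 1.0 kcal/mol or less a gap counts as too close to call; the numbers compared are electronic energies in the gas phase; for either member a barrier is the height above the separated molecules.

The barriers at M06-2X/def2-TZVP are 5.4 kcal/mol for the cyanomethyl member and 8.2 kcal/mol for the trifluoromethoxy member; the gap is 2.8 kcal/mol, and the lower barrier is the cyanomethyl member's.

At ωB97M-V/def2-TZVP the barrier is 5.4 kcal/mol for the cyanomethyl member and 7.7 kcal/mol for the trifluoromethoxy member: the cyanomethyl member has the lower barrier, by 2.3 kcal/mol.

Set against M06-2X/def2-TZVP, ωB97M-V/def2-TZVP moves the cyanomethyl member's barrier by 0.0 kcal/mol and the trifluoromethoxy member's by -0.5 kcal/mol; taken as the trifluoromethoxy member's barrier less the cyanomethyl member's, the gap is +2.8 kcal/mol at M06-2X/def2-TZVP and +2.3 kcal/mol at ωB97M-V/def2-TZVP, a move of 0.5 kcal/mol.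

Across 232 counted pairs of 229 reactions in this class, 0.2 kcal/mol is the median size of a barrier's move and 0.2 kcal/mol that of a gap's; eight of ten gaps move by 0.4 kcal/mol or less; 180 of the pairs have a gap that is called at M06-2X/def2-TZVP: at ωB97M-V/def2-TZVP the order is kept in 175 of these, turned round in none and too close to call in 5; this pair is among those counted.

With a further pair of the class in view, the estimate of the gap at ωB97M-V/def2-TZVP is the gap at M06-2X/def2-TZVP, to within 0.4 kcal/mol in eight cases of ten; the barriers themselves move no further in this class: 0.2 kcal/mol in the median against 0.2 kcal/mol; these numbers are on the change of level alone, not on how true either level is.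

This pair's own move of the gap, 0.5 kcal/mol, lies beyond the 0.4 kcal/mol that covers eight cases of ten; and the order stands: the lower barrier is the cyanomethyl member's at M06-2X/def2-TZVP and at ωB97M-V/def2-TZVP.

How often such an estimate holds was counted on some computed cases of the class; for further cases it may hold less often.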